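Look at the left side of `FC(F)(F)[C:1]1=[CH:2][CH2:5][N:3]=[N:8][CH2:4]1>>FC(F)(F)[C:1]([CH:2]=[CH2:5])=[CH2:4].[N:3]#[N:8]` and ask which groups sit on the atoms that react. A trifluoromethyl group stands on C1, a ring carbon with a double bond to C2 and a single bond to C4. C2 carries one hydrogen and is bonded to C5. C4 and C5 are methylene carbons, and each is bonded to a nitrogen: C4 to N8, C5 to N3. The two nitrogens carry no hydrogen and share a double bond. As drawn, from left to right, this step is a retro-Diels-Alder loss of dinitrogen from a 3,6-dihydropyridazine to a diene. What ring do you have on the left? Count round it: C1, C2, C5, N3, N8, C4, a six-membered ring of four carbons and two neighbouring nitrogens. Are the two carbon-nitrogen bonds that react alike? As drawn, they differ in their neighbours: C4 is attached to C1, the carbon with the trifluoromethyl group, and C5 is attached to C2, the carbon with the hydrogen. What has to change? Two bonds break, C5-N3 and C4-N8, and the ring opens. C5-C2 rises to a double bond. C1-C4 rises to a double bond. C2-C1 drops to a single bond. N8-N3 rises to a triple bond. What do you hold on the right? Two molecules: dinitrogen, made of N3 and N8, and an open-chain diene whose new double bonds end in the methylene groups C4 and C5, with the trifluoromethyl group on C1 and the hydrogen on C2. The geometries come from B3LYP-D3(BJ)/def2-SVP; the barriers, electronic energies in the gas phase, count from the reactant at its lowest located minimum. This step's barrier reads 11.5 kcal/mol at M06-2X/def2-TZVP and 12.6 kcal/mol at ωB97M-V/def2-TZVP, a move by +1.1 kcal/mol. The class's own record, 326 steps computed alike: a median move of +1.1 kcal/mol, eight of ten from +0.9 kcal/mol to +1.5 kcal/mol: this step lies inside that span. For a next step of this class computed alike: add the class's median to the barrier at M06-2X/def2-TZVP and allow for 0.4 kcal/mol: so near the sum came to the barrier at ωB97M-V/def2-TZVP in eight of ten or more of these steps. Held against this step: the sum, 12.6 kcal/mol, lies 0.0 kcal/mol from the barrier at ωB97M-V/def2-TZVP, 12.6 kcal/mol: inside the allowance.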